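Question: for the cycloaddition `Br/[CH:6]=[CH:9]/[CH:4]=[CH2:8].CO/[CH:1]=[CH:2]/C#N>>CO[C@H:1]1[CH2:8][CH:4]=[CH:9][C@@H:6](Br)[C@@H:2]1C#N`, how does the computed barrier differ from one level of theory to another when the geometries are kept?

Answer. Two new bonds have to be made: C8-C1 forms and C6-C2 forms. No bond of the drawn structures breaks outright. Within the diene `Br/[CH:6]=[CH:9]/[CH:4]=[CH2:8]`, C8-C4 drops to a single bond and C9-C6 drops to a single bond, while C4-C9 rises to a double bond. In the alkene `CO/[CH:1]=[CH:2]/C#N`, C1-C2 drops to a single bond. C1 carries the methoxy group, C2 the cyano group and C6 the bromine atom, so the product `CO[C@H:1]1[CH2:8][CH:4]=[CH:9][C@@H:6](Br)[C@@H:2]1C#N` has three neighbouring stereocentres in a six-membered carbon ring. At the saddle point the reacting atoms form a ring of six atoms, and the approach is exo.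

The saddle point and the minima on both sides were optimised at B3LYP-D3(BJ)/def2-SVP in the gas phase; each of the other levels is a single point on those geometries. What is open is this: how high is the barrier at the geometry's own level, which way does each of the other levels shift it, and by how much? One convention comes before any energy: the level is B3LYP-D3(BJ)/def2-SVP in the gas phase and the energies are given in electronic energy, unless something else is named; a barrier is counted from the separated molecules.

The shifts are taken in the order of the names, starting with the same functional in the other basis set. In the calculation, going from B3LYP-D3(BJ)/def2-SVP to B3LYP-D3(BJ)/def2-TZVP//B3LYP-D3(BJ)/def2-SVP, in electronic energy in the gas phase, raises the barrier, counted from the separated molecules, by 3.6 kcal/mol. Next in line, going from B3LYP-D3(BJ)/def2-SVP to M06-2X/def2-TZVP//B3LYP-D3(BJ)/def2-SVP, in electronic energy in the gas phase, raises the barrier, counted from the separated molecules, by 5.2 kcal/mol. For the third level, going from B3LYP-D3(BJ)/def2-SVP to PBE0-D3(BJ)/def2-SVP//B3LYP-D3(BJ)/def2-SVP, in electronic energy in the gas phase, lowers the barrier, counted from the separated molecules, by 2.1 kcal/mol. The last functional appears with both basis sets. With the basis set of the geometry, going from B3LYP-D3(BJ)/def2-SVP to ωB97X-D/def2-SVP//B3LYP-D3(BJ)/def2-SVP, in electronic energy in the gas phase, raises the barrier, counted from the separated molecules, by 4.0 kcal/mol. With the other basis set, going from B3LYP-D3(BJ)/def2-SVP to ωB97X-D/def2-TZVP//B3LYP-D3(BJ)/def2-SVP, in electronic energy in the gas phase, raises the barrier, counted from the separated molecules, by 7.4 kcal/mol.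

Now the barriers themselves, in the same order. The starting value is a barrier of 19.7 kcal/mol in electronic energy above the separated molecules at B3LYP-D3(BJ)/def2-SVP in the gas phase. The single points then yield a barrier of 23.3 kcal/mol in electronic energy above the separated molecules at B3LYP-D3(BJ)/def2-TZVP//B3LYP-D3(BJ)/def2-SVP in the gas phase. After it stands a barrier of 24.9 kcal/mol in electronic energy above the separated molecules at M06-2X/def2-TZVP//B3LYP-D3(BJ)/def2-SVP in the gas phase. The third single point has a barrier of 17.6 kcal/mol in electronic energy above the separated molecules at PBE0-D3(BJ)/def2-SVP//B3LYP-D3(BJ)/def2-SVP in the gas phase. The pair that remains begins with a barrier of 23.7 kcal/mol in electronic energy above the separated molecules at ωB97X-D/def2-SVP//B3LYP-D3(BJ)/def2-SVP in the gas phase. It ends with a barrier of 27.1 kcal/mol in electronic energy above the separated molecules at ωB97X-D/def2-TZVP//B3LYP-D3(BJ)/def2-SVP in the gas phase.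

What does the step release from the two separate reactants to the ring product? At the geometry's own level the computed value is a reaction energy of -37.6 kcal/mol in electronic energy between the separate, relaxed molecules of the two sides at B3LYP-D3(BJ)/def2-SVP in the gas phase. The same order of levels brings a reaction energy of -31.0 kcal/mol in electronic energy between the separate, relaxed molecules of the two sides at B3LYP-D3(BJ)/def2-TZVP//B3LYP-D3(BJ)/def2-SVP in the gas phase. Then comes a reaction energy of -37.3 kcal/mol in electronic energy between the separate, relaxed molecules of the two sides at M06-2X/def2-TZVP//B3LYP-D3(BJ)/def2-SVP in the gas phase. The next entry is a reaction energy of -46.2 kcal/mol in electronic energy between the separate, relaxed molecules of the two sides at PBE0-D3(BJ)/def2-SVP//B3LYP-D3(BJ)/def2-SVP in the gas phase. The last functional has a reaction energy of -43.7 kcal/mol in electronic energy between the separate, relaxed molecules of the two sides at ωB97X-D/def2-SVP//B3LYP-D3(BJ)/def2-SVP in the gas phase. Its second single point closes the answer with a reaction energy of -37.2 kcal/mol in electronic energy between the separate, relaxed molecules of the two sides at ωB97X-D/def2-TZVP//B3LYP-D3(BJ)/def2-SVP in the gas phase.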